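Groups as drawn, read off the reaction: `C[C:7]#[N+:4][CH2-:1].CS/[CH:3]=[CH:2]/C>>CS[C@H:3]1[C:7](C)=[N:4][CH2:1][C@@H:2]1C`. As drawn, from left to right, this step is a 1,3-dipolar cycloaddition of a nitrile ylide to an alkene. In the ylide, a methyl group sits on C7, C7 is triple-bonded to N4, and N4 carries the methylene end C1; N4 bears the positive charge and C1 the negative one. In the alkene, C3 carries a methylthio group and C2 a methyl group, each with one hydrogen, and these two groups stand trans across the double bond. Two bonds form: C7-C3 joins the methyl-bearing ylide carbon to the sulfur-bearing alkene carbon, and C1-C2 joins the methylene end to the methyl-bearing alkene carbon. C3-C2 drops to a single bond. New in the product is a neutral five-membered ring with a carbon-nitrogen double bond at C7 and stereocentres at C3 and C2. Barriers from the separated molecules, in electronic energy, in the gas phase, on geometries optimised at B3LYP-D3(BJ)/def2-SVP. The barrier of this step: 5.8 kcal/mol at B3LYP-D3(BJ)/def2-SVP; 8.1 kcal/mol at B3LYP-D3(BJ)/def2-TZVP; the move, +2.3 kcal/mol. The median move among 250 steps of its class computed alike is +1.9 kcal/mol; eight of ten are found in the span from +1.4 kcal/mol to +2.6 kcal/mol: this step lies inside that span. For a next step computed alike, put the B3LYP-D3(BJ)/def2-TZVP barrier at the B3LYP-D3(BJ)/def2-SVP barrier plus the class's median, allowance 0.7 kcal/mol: of the steps counted, eight of ten or more bear that out. With no median added, this step's two barriers, 5.8 kcal/mol and 8.1 kcal/mol, are 2.3 kcal/mol apart; the sum comes to 7.7 kcal/mol with the median, 0.4 kcal/mol away: within the allowance. This step belongs to the 250 steps counted.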